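`C/[CH:8]=[CH:3]/[CH:5]=[CH:4]/Cl.FC(F)[CH:1]=[O:6]`

The single change sits on C1: it carries a difluoromethyl group in one member and an acetoxymethyl group in the other. The difluoromethyl member is drawn as `C/[CH:8]=[CH:3]/[CH:5]=[CH:4]/Cl.FC(F)[CH:1]=[O:6]>>C[C@H:8]1[CH:3]=[CH:5][C@@H:4](Cl)[O:6][C@H:1]1C(F)F`, the acetoxymethyl member as `C/[CH:8]=[CH:3]/[CH:5]=[CH:4]/Cl.CC(=O)OC[CH:1]=[O:6]>>CC(=O)OC[C@H:1]1[C@@H:8](C)[CH:3]=[CH:5][C@@H:4](Cl)[O:6]1`. The diene `C/[CH:8]=[CH:3]/[CH:5]=[CH:4]/Cl` is common to both. The drawings name C8-C1 and C4-O6 as the two new bonds, and a ring of six atoms closes. C1-O6, C8-C3 and C5-C4 drop to single bonds, and C3-C5 rises to a double bond. The varied group therefore stands directly on an atom that gains a bond, and O6, the neighbour of C1, gains the other new bond.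

What has to be settled? How high is each barrier? Does C8-C1, the bond at the changed atom, differ between the two transition states? Does C4-O6, one atom away, differ? Where does each step end?

Every number rests on a convention, and here energies are given in electronic energy at ωB97M-V/def2-TZVP//B3LYP-D3(BJ)/def2-SVP in the gas phase and a barrier is counted from the separated molecules, unless something else is named. On the barrier itself, from the difluoromethyl member to the acetoxymethyl member the barrier in electronic energy above the separated molecules at ωB97M-V/def2-TZVP//B3LYP-D3(BJ)/def2-SVP in the gas phase goes up by 3.6 kcal/mol, from 19.5 kcal/mol to 23.1 kcal/mol. That gap has yet to be located in the structures, and the transition states come next.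

Take C8-C1 at the changed atom. A length is one measure, and progress needs a defined scale: the bond orders are of Wiberg's kind, in the IAO basis, at B3LYP-D3(BJ)/def2-SVP. The optimised structures have 1.98 Å for C8-C1 and 2.11 Å for C4-O6 at the transition state of the difluoromethyl member, and 2.00 Å for C8-C1 and 2.03 Å for C4-O6 at the transition state of the acetoxymethyl member. Set side by side, the two members are about the same in the C8-C1 distance, the share of its change in bond order that C8-C1 has made and the share of its change in bond order that C4-O6 has made, all at the transition state.

Which of the two new bonds has come further in each member? C8-C1 is further along than C4-O6 at the transition state of the difluoromethyl member, and C8-C1 is further along than C4-O6 at the transition state of the acetoxymethyl member.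

A careful reader also wants the end point of each step, as well as its saddle point. The reaction energy in electronic energy between the separate, relaxed molecules of the two sides at ωB97M-V/def2-TZVP//B3LYP-D3(BJ)/def2-SVP in the gas phase for the difluoromethyl member, -32.3 kcal/mol, is lower than that for the acetoxymethyl member, -28.3 kcal/mol.

Back at the transition states, C4-O6 still needs its own look, at the oxygen beside the changed atom. Here, C4-O6 at the transition state of the difluoromethyl member, 2.11 Å, is longer than that bond at the transition state of the acetoxymethyl member, 2.03 Å.

Does the C4-O6 distance go along with the barrier in this pair?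

In this pair the lower barrier in electronic energy above the separated molecules at ωB97M-V/def2-TZVP//B3LYP-D3(BJ)/def2-SVP in the gas phase goes with the longer C4-O6 distance at the transition state.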